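`[N-:3]=[N+:4]=[O:6].C/[CH:8]=[CH:1]\CC#N>>C[C@@H:8]1[N:3]=[N:4][O:6][C@@H:1]1CC#N`

`[N-:3]=[N+:4]=[O:6].CC(C)(C)O/[CH:1]=[CH:8]\C>>CC(C)(C)O[C@@H:1]1[O:6][N:4]=[N:3][C@@H:8]1C`

As drawn, from left to right, either reaction is a 1,3-dipolar cycloaddition of nitrous oxide to an alkene.

The single change between the two structures lies on C1: the cyanomethyl member carries a cyanomethyl group there, attached through its methylene carbon, and the tert-butoxy member carries a tert-butoxy group, attached through its oxygen. The rest of the two drawings is common to both. Nitrous oxide is the same molecule in each reaction, a chain of three atoms with N3 at one end, N4 in the centre and O6 at the other end; as drawn, N3 bears the negative formal charge and N4 the positive one. In each alkene the double bond joins C1 and C8, and C8 bears a methyl group, drawn cis to the group on C1. In both reactions two bonds form: O6-C1 and N3-C8. The C1-C8 bond drops to a single bond, the O6-N4 bond likewise, and no bond breaks as drawn. The changed group stands directly on C1, an atom that gains a bond. Each product is a ring of five atoms, in the order C1, C8, N3, N4, O6, with a nitrogen-nitrogen double bond; the methyl group stays on C8 and the changed group on C1, and both ring carbons are stereocentres as drawn.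

At 1.0 kcal/mol or less a gap counts as too close to call; the numbers compared are electronic energies in the gas phase; one set of geometries, from B3LYP-D3(BJ)/def2-SVP, serves both levels; for either member a barrier is the height above the separated molecules.

At B3LYP/def2-SVP one finds a barrier of 28.9 kcal/mol for the cyanomethyl member and of 24.5 kcal/mol for the tert-butoxy member; the tert-butoxy member's is the lower by 4.4 kcal/mol.

At B3LYP-D3(BJ)/def2-SVP the barrier is 23.3 kcal/mol for the cyanomethyl member and 19.2 kcal/mol for the tert-butoxy member; the tert-butoxy member's is the lower by 4.1 kcal/mol.

Between B3LYP/def2-SVP and B3LYP-D3(BJ)/def2-SVP the two barriers move by -5.6 kcal/mol (the cyanomethyl member) and -5.3 kcal/mol (the tert-butoxy member); taken as the tert-butoxy member's barrier less the cyanomethyl member's, the gap is -4.4 kcal/mol at B3LYP/def2-SVP and -4.1 kcal/mol at B3LYP-D3(BJ)/def2-SVP, a move of 0.3 kcal/mol.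

With 214 pairs of 201 reactions of this class counted, 5.6 kcal/mol is the median size of a barrier's move and 0.4 kcal/mol that of a gap's; eight of ten gaps move by 0.8 kcal/mol or less; of the 111 pairs whose gap is called at B3LYP/def2-SVP, the order at B3LYP-D3(BJ)/def2-SVP is the same in 100, the reverse in none and too close to call in 11; this pair is among those counted.

Where a further pair of the class comes in, take the gap at B3LYP/def2-SVP as the estimate of the gap at B3LYP-D3(BJ)/def2-SVP, usually to within 0.8 kcal/mol; against a gap's 0.4 kcal/mol, a barrier's own median move is 5.6 kcal/mol: twice as much or more; how true either level is lies outside these numbers.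

With 0.3 kcal/mol, the move of this pair's gap lies within the allowance of 0.8 kcal/mol; and the order stands: the lower barrier is the tert-butoxy member's at B3LYP/def2-SVP and at B3LYP-D3(BJ)/def2-SVP.

How often such an estimate holds was counted on some computed cases of the class; for further cases it may hold less often.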